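`C[Si-:2](C)[S@H+:1]CCC(F)F`

Look at the left-hand structure before anything else. Si2 carries two methyl groups and a formal negative charge. Next to it stands S1, with a formal positive charge, bonded to Si2, to H1 and to a chain of three carbons that ends in two fluorines. Now read the whole change: `C[Si-:2](C)[S@H+:1]CCC(F)F>>C[SiH:2](C)[S:1]CCC(F)F`. What has moved? H1 has left S1 and stands on Si2, and both formal charges are gone. So Si2-H1 forms and S1-H1 breaks, while the fluorinated chain and the methyl groups keep their places. As drawn, from left to right, this step is a shift of a hydrogen from sulfur to silicon in the Lewis adduct of a silylene with a single thiol molecule, the second half of the insertion into the S-H bond, computed in the gas phase.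

Between these two ends lies one saddle point, and you want to know its height. Is that a single number? Ask two things. From which point do you count? And which level of theory do you use? Keep both questions open while we fix the convention for this class: unless something else is named, an energy here is an electronic energy at ωB97M-V/def2-TZVP on geometries from B3LYP-D3(BJ)/def2-SVP in the gas phase and a barrier is counted from the reactant at its lowest located minimum.

How high is the saddle point, then? The calculation gives a barrier that comes to 12.1 kcal/mol above the reactant at its lowest located minimum, in electronic energy at ωB97M-V/def2-TZVP//B3LYP-D3(BJ)/def2-SVP in the gas phase.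

Now the starting point. This step begins from one molecule, and one molecule has no separated partners to count from. The path itself offers a starting point of its own. Take the minimum at the reactant end of the path, and you have a barrier that comes to 11.8 kcal/mol above the minimum at the reactant end of the path, in electronic energy at ωB97M-V/def2-TZVP//B3LYP-D3(BJ)/def2-SVP in the gas phase.

And the level of theory? Level after level on the same structures (the saddle point and the minima on both sides, from B3LYP-D3(BJ)/def2-SVP), the barrier in electronic energy above the reactant at its lowest located minimum in the gas phase reads 9.9 kcal/mol at B3LYP-D3(BJ)/def2-SVP, 9.5 kcal/mol at B3LYP/6-31G(d), 9.0 kcal/mol at PBE0-D3(BJ)/def2-SVP, 11.0 kcal/mol at ωB97X-D/def2-SVP and 12.1 kcal/mol at ωB97M-V/def2-TZVP. How does each compare with the level that produced the geometries? Take them one at a time. To start, set against B3LYP-D3(BJ)/def2-SVP, B3LYP/6-31G(d)//B3LYP-D3(BJ)/def2-SVP moves the barrier, counted from the reactant at its lowest located minimum, by 0.4 kcal/mol: the two values count as about the same; both barriers are in electronic energy in the gas phase. Next, set against B3LYP-D3(BJ)/def2-SVP, PBE0-D3(BJ)/def2-SVP//B3LYP-D3(BJ)/def2-SVP moves the barrier, counted from the reactant at its lowest located minimum, by 0.9 kcal/mol: the two values count as about the same; both barriers are in electronic energy in the gas phase. Last, set against B3LYP-D3(BJ)/def2-SVP, ωB97X-D/def2-SVP//B3LYP-D3(BJ)/def2-SVP raises the barrier, counted from the reactant at its lowest located minimum, by 1.1 kcal/mol; both barriers are in electronic energy in the gas phase.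

Where does the step lead? The path closes on a -55.8 kcal/mol reaction energy between the minima at the two ends of the path, in electronic energy at B3LYP-D3(BJ)/def2-SVP in the gas phase. The step shows a -57.2 kcal/mol reaction energy between the minima at the two ends of the path, in electronic energy at ωB97M-V/def2-TZVP//B3LYP-D3(BJ)/def2-SVP in the gas phase.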